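Look at this step, `[Pd+:2](<-[P:6](C)(C)C)(<-[OH:1][B-:5](O)(O)[c:3]1cccs1)[c:4]1c2sc(cc2ccn1)S(=O)(N[C@H]1CCN(C1=O)Cc1nc2cc[nH]cc-2c1)=O>>[Pd:2]([c:3]1cccs1)([c:4]1c2c(ccn1)cc(s2)S(=O)(N[C@H]1CCN(C1=O)Cc1nc2cc[nH]cc-2c1)=O)(<-[P:6](C)(C)C)<-[OH:1][B:5](O)O`: Pd2-C3 forms and C3-B5 breaks. In kind, the step is a transmetalation from a bound boronate. Now read the drawing like a map. What sits on palladium? You find the carbon C4 of a pyridine ring fused to a thiophene ring, and that fused unit carries a sulfonamide leading out to a lactam ring and a nitrogen-rich fused ring system. You also find the oxygen O1, a hydroxyl oxygen of the boronate. P6 belongs to trimethylphosphine. On boron you find O1, two further hydroxyl groups and the thiophene ring attached through C3. That thiophene ring is the group that moves, from B5 over to Pd2. The drawing places a positive charge on Pd2 and a negative charge on B5, and both charges are gone in the end form. OrbMol v2 (a neural network potential) provided both geometries and energies. Where does C3 stand before anything happens? C3 already touches Pd2 at the start, though the drawing shows no bond between the two. How are the groups arranged on the metal? Around Pd2, C3 faces P6 and O1 faces C4 at the saddle point. What does the new bond do along the way? Pd2-C3 is 2.36 Å in the form it leaves, 2.13 Å at the transition state and 2.06 Å in the form it reaches. And the old bond? In the form it leaves C3-B5 is 1.65 Å, at the saddle point 2.11 Å. Follow the oxygen as well. At the saddle point B5-O1 measures 1.45 Å; it is 1.53 Å in the form it leaves and 1.38 Å in the form it reaches. Pd2-O1 is 2.16 Å in the form it leaves and 2.20 Å in the transition structure. Turn now to the angle at the metal. The angle C4-Pd2-C3 goes from 110° through 94° in the transition state to 89°. What about the two bonds that stay in place? Pd2-P6 goes from 2.24 Å through 2.31 Å at the saddle point to 2.34 Å. In the form it leaves Pd2-C4 is 1.96 Å, at the saddle point 1.97 Å, in the form it reaches 1.96 Å. The potential imitates ωB97M-V in def2-TZVPD. You have the shape, and one thing remains: what does the step cost? Barriers count from the starting form, as gas-phase electronic energy. You pay a barrier of 16.9 kcal/mol. The path began from one starting conformer. The second minimum sits 4.3 kcal/mol above the first, and that leaves 12.6 kcal/mol for the reverse step. No further arrangement of the groups round palladium was computed.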